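The drawing, `COC(=O)[C@H]1[C@@H](S(C)(=O)=O)[C@@H:1]2[N:5]=[N:2][C@H:6]1[CH:7]=[N:8]2>>COC(=O)[C@H]1[C@@H](S(C)(=O)=O)[CH:1]=[N:8][CH:7]=[CH:6]1.[N:2]#[N:5]`, places a methanesulfonyl group on the ring carbon bonded to C1 and a methyl ester group on the ring carbon bonded to C6. As drawn, from left to right, this step is a retro-Diels-Alder loss of dinitrogen from the bicyclic adduct of an azine and an alkene. The reactant is a bicyclic molecule whose two bridgehead carbons, C1 and C6, each bear one hydrogen. Three bridges link these carbons. One bridge consists of N5 and N2, joined by a double bond, with N5 bonded to C1 and N2 bonded to C6. Another consists of N8 and C7, also joined by a double bond, with N8 bonded to C1 and C7 bonded to C6; C7 bears one hydrogen. The remaining bridge consists of the two saturated carbons that carry the sulfonyl and ester groups, each of them with one hydrogen. On the product side stand two molecules. One is dinitrogen, made up of N2 and N5 alone. The other is a monocyclic molecule, a six-membered ring with one ring nitrogen. Two bonds break, C6-N2 and C1-N5, and the drawing shows no new bond between atoms that are unbonded in the reactant. N2-N5 rises to a triple bond. C6-C7 rises to a double bond, as does C1-N8, and N8-C7 drops to a single bond. In the product ring, C6 has no nitrogen neighbour and C1 has N8 as its one nitrogen neighbour. By reaction energy is meant the difference between the separate, relaxed molecules of the two sides; electronic energies in the gas phase are used throughout; one set of geometries, optimised at B3LYP-D3(BJ)/def2-SVP, serves both levels. From B3LYP-D3(BJ)/def2-SVP to B3LYP-D3(BJ)/def2-TZVP this step's reaction energy goes from -29.8 kcal/mol to -35.0 kcal/mol; that is a shift of -5.2 kcal/mol. Over 538 counted steps of this class, the shift has a median of -5.9 kcal/mol, eight of ten from -6.4 kcal/mol to -5.3 kcal/mol; among those counted, this step lies over that span. With a further step of this class in hand, the reaction energy at B3LYP-D3(BJ)/def2-TZVP is estimated as the one at B3LYP-D3(BJ)/def2-SVP less 5.9 kcal/mol, allowing 0.6 kcal/mol, as far as that span reaches from the median; the margin is on the shift between the two levels alone, not on how accurate either level is. This step by the rule: -29.8 kcal/mol less 5.9 kcal/mol comes to -35.7 kcal/mol; the calculation at B3LYP-D3(BJ)/def2-TZVP has -35.0 kcal/mol; the difference, 0.7 kcal/mol, is outside the margin.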